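A: The forecaster had the structures, the bonds that change, the level and the medium. It had no number from the calculation.

B: What was the step it looked at?

A: As drawn, the step runs `FC(F)(F)C(F)(F)[C:1](=[CH:3]/[CH:10]=[CH2:9])/[CH:5]=[CH:6]\[CH3:11]>>FC(F)(F)C(F)(F)[C:1](/[CH:3]=[CH:10]\[CH3:9])=[CH:5]/[CH:6]=[CH2:11]`.

As drawn, from left to right, this step is a [1,7]-sigmatropic hydrogen shift.

B: Which atoms are involved?

A: H11 starts on the methyl carbon C11 and ends on the methylene carbon C9. H11-C11 breaks and H11-C9 forms. C11-C6, C5-C1 and C3-C10 each rises to a double bond, while C6-C5, C1-C3 and C10-C9 each drops to a single bond. The perfluoroethyl group stands on C1 on both sides. Without labels, the reactant is `C=C/C=C(\C=C/C)C(F)(F)C(F)(F)F` and the product is `C=C/C=C(\C=C/C)C(F)(F)C(F)(F)F`.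

B: What did the forecaster make of those two structures?

A: The forecaster reasoned that the step was degenerate. It expected a nearly symmetric transition state, with very similar lengths for the breaking and forming bonds. It guessed one length for both. The forecaster concluded that the transition state would be central.

B: And the barrier?

A: The forecaster pictured a helical arrangement of the triene. It reasoned that the flexible open chain would reach around with ease. It expected the perfluoroethyl group to neither raise nor lower the barrier greatly. From there it guessed one figure for the barrier.

B: Take the departing hydrogen now.

A: The calculation begins from H11-C11 at 1.11 Å at the reactant end of the path.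

B: And at the transition state?

A: The optimised structure has H11-C11 at 1.37 Å at the transition state. The forecast of 1.42 Å for H11-C11 was 0.05 Å too long, which counts as a hit.

B: The receiving carbon?

A: That structure also has H11-C9 at 1.37 Å. The forecast of 1.42 Å for H11-C9 was 0.05 Å too long, which counts as a hit. The path ends with H11-C9 at 1.11 Å at the product end of the path.

B: How far has each bond come?

A: Charges are IAO charges and bond orders are Wiberg bond orders in the IAO basis, at B3LYP-D3(BJ)/def2-SVP. The two bonds to H11 show a bond order of 0.45 for H11-C11 at the transition state and a bond order of 0.45 for H11-C9. One set of chain bonds shows a bond order of 1.37 for C11-C6, a bond order of 1.38 for C5-C1 and a bond order of 1.46 for C3-C10. The other set of chain bonds shows a bond order of 1.46 for C6-C5, a bond order of 1.38 for C1-C3 and a bond order of 1.36 for C10-C9.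

B: Does the charge move?

A: The migrating atom pairs a charge of 0.14 e on H11 at the reactant end of the path with a charge of 0.16 e on H11 at the transition state. The donor carbon has a charge of -0.39 e on C11 at the reactant end of the path and a charge of -0.32 e on C11 at the transition state. The receiving carbon has a charge of -0.26 e on C9 at the reactant end of the path and a charge of -0.32 e on C9 at the transition state.

B: And the progress of the two bonds to H11?

A: H11-C11 has covered 52% of the way to its product bond order, and H11-C9 has covered 48% of the way to its product bond order. On average the two forming and breaking bonds stand at 50% of their change in bond order. The blind forecast that the transition state would be central holds: this is a central transition state. At the transition state, H11-C11 and H11-C9 are about equally far along, with a synchronicity of 0.97 at the transition state. The path runs in one stage.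

B: Now the energies.

A: Unless something else is named, an energy here is an electronic energy at PBE0-D3(BJ)/def2-TZVP on geometries from B3LYP-D3(BJ)/def2-SVP in the gas phase, and a barrier is counted from the reactant at its lowest located minimum. Between the two sides the calculation has a 0.0 kcal/mol reaction energy in electronic energy between the separate, relaxed molecules of the two sides at PBE0-D3(BJ)/def2-TZVP//B3LYP-D3(BJ)/def2-SVP in the gas phase. The step itself has a barrier in electronic energy above the reactant at its lowest located minimum at PBE0-D3(BJ)/def2-TZVP//B3LYP-D3(BJ)/def2-SVP in the gas phase that comes to 20.2 kcal/mol. The blind forecast of 25.0 kcal/mol for the barrier in electronic energy above the reactant at its lowest located minimum at PBE0-D3(BJ)/def2-TZVP//B3LYP-D3(BJ)/def2-SVP in the gas phase was 4.8 kcal/mol too high. With the geometries unchanged, a better level, ωB97M-V/def2-TZVP, gives this step a barrier of 27.6 kcal/mol.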